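`C[C:4](C)=[N+:1](c1cccc(Cl)c1)[BH3-:6]`

Which groups sit on the reacting atoms? Two methyl groups stand on C4, a meta-chlorophenyl ring stands on N1, and B6 carries H6 and two further hydrogens, in `C[C:4](C)=[N+:1](c1cccc(Cl)c1)[BH3-:6]>>C[CH:4](C)[N:1](c1cccc(Cl)c1)[BH2:6]`.

As drawn, from left to right, this step is a hydride shift from boron to carbon in the Lewis adduct of a borane and an imine. The step starts from the Lewis adduct of the borane and the imine, and the B-N bond stays; the saddle point and the path are computed here for that adduct alone, in the gas phase.

What is the molecule on the left? It has a C4-N1 double bond, and C4 has three neighbours: N1 and the two methyl carbons, with no hydrogen among them. N1 carries a formal positive charge and has three neighbours as well: C4, B6 and the ring. B6 carries a formal negative charge and has four neighbours: N1 and three hydrogens.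

What is the molecule on the right? It is neutral as drawn, with no formal charge on any atom. C4 has four neighbours, and with the former H6 and its two methyl groups it is an isopropyl group on N1. N1 has three single bonds, to C4, to B6 and to the ring. B6 has three neighbours: N1 and two hydrogens.

Which bonds change? H6 passes from B6 to C4. H6-C4 is a new bond. The B6-H6 bond is lost. The C4-N1 bond drops to a single bond.

All energies are electronic energies in the gas phase; by reaction energy is meant the difference between the reactant and the product, each at its lowest located minimum; the two levels differ in how the energy is computed, not in the structures: the geometries are those of B3LYP-D3(BJ)/def2-SVP.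

At B3LYP-D3(BJ)/def2-SVP this step's reaction energy is -24.3 kcal/mol; at B3LYP-D3(BJ)/def2-TZVP it is -22.9 kcal/mol: a shift of +1.4 kcal/mol.

For this class (90 counted steps), the shift has a median of +1.3 kcal/mol, eight of ten from +0.9 kcal/mol to +1.6 kcal/mol; among those counted, this step lies inside that span.

For a further step in this class, its reaction energy at B3LYP-D3(BJ)/def2-SVP plus 1.3 kcal/mol stands for the one at B3LYP-D3(BJ)/def2-TZVP, give or take 0.4 kcal/mol, that span's farthest reach from its median; such a margin covers the move from one level to the other and says nothing of the error left at the second.

Applied to this step, the rule turns -24.3 kcal/mol into -23.0 kcal/mol (plus 1.3 kcal/mol), where B3LYP-D3(BJ)/def2-TZVP gives -22.9 kcal/mol; the two values lie 0.1 kcal/mol apart, inside the margin.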